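What could the forecaster see? It saw the structures, the bonds that change, the level and the medium. It saw no number of the calculation. So I start where it started, from the drawing: `N[C:6](=O)[C@H:5](O)[C@H:1](O)[C:2](N)=O>>O/[CH:5]=[CH:1]\O.N[C:6](=O)[C:2](N)=O`.

I read the left side first. C1 and C5 are bonded to each other, and each carries a hydroxyl group. C1 also holds C2, and C5 also holds C6. Both C2 and C6 are amide carbons. Now the right side. One product keeps C1 and C5 with their hydroxyl groups. The other product joins the two amide carbons.

I commit to the bond changes. C1-C2 breaks. C5-C6 breaks. C2-C6 forms. C5-C1 rises to a double bond. The reacting atoms C1, C2, C6 and C5 form a ring of four atoms at the transition state.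

Now the forecaster's line of thought. The forecaster reasoned that all of this would run in one cycle through that ring. The forecaster reasoned that an exchange of two sigma bonds in such a cycle would be orbitally disfavoured. It judged that the cost should exceed that of a simple bond homolysis. The forecaster argued that the two amide carbons would resist being pushed together. It thought the hydroxyl groups on C1 and C5 should help somewhat. The forecaster pictured a fairly symmetric four-centre arrangement shaped like a rhombus. It expected C5-C6 to be stretched slightly past the forming C2-C6. The forecaster reasoned that orbital mismatch would dominate the barrier, so the transition state should sit near the middle of the path.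

Now I go through the calculation, one bond at a time. I take the new bond to begin with. The optimised structures have C2-C6 at 1.55 Å at the product end of the path and C2-C6 at 1.90 Å at the transition state. The forecast of 2.05 Å for C2-C6 came out 0.15 Å too long, which counts as a hit.

Next comes the bond on the C5 side. Here the computed geometries give C5-C6 at 1.55 Å at the reactant end of the path and C5-C6 at 1.57 Å at the transition state. The forecast of 2.15 Å for C5-C6 came out 0.58 Å too long. The guess that C5-C6 would be stretched past C2-C6 does not hold.

One breaking bond is left. For it I find C1-C2 at 1.53 Å at the reactant end of the path and C1-C2 at 2.32 Å at the transition state. C5-C6 at the transition state, 1.57 Å, is shorter than C1-C2, 2.32 Å. So the arrangement is less symmetric than the forecaster pictured.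

Distances alone leave me wanting a second gauge, so I turn to bond orders. For these, the charges are IAO charges and the bond orders are of Wiberg's kind, in the IAO basis, at B3LYP-D3(BJ)/def2-SVP. The calculation assigns a bond order of 0.51 for C2-C6 at the transition state and a bond order of 0.19 for C1-C2. The two remaining bonds carry a bond order of 0.85 for C5-C6 and a bond order of 0.99 for C5-C1.

How far has each bond come? C2-C6 stands at 58% of its change in bond order. C1-C2 stands at 80% of its change in bond order, and C5-C6 stands at 8% of its change in bond order. Over all three, the three forming and breaking bonds have made 49% of their change in bond order on average, with a synchronicity of 0.58 at the transition state. The blind forecast that the transition state would be central holds: this is a central transition state.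

Now the sequence. Along the path the bonds change in one stage. Along the path C5-C6 lags behind C1-C2, and along the path C5-C6 lags behind C2-C6.

What do the charges do on the atoms of the breaking C1-C2 bond? The computed values are 0.05 e on C1 at the reactant end of the path and 0.21 e on C1 at the transition state. The amide carbon shows 0.43 e on C2 at the reactant end of the path and 0.29 e on C2 at the transition state.

One question remains: how high is the climb? From here on, what follows is electronic energy at ωB97M-V/def2-TZVP on geometries from B3LYP-D3(BJ)/def2-SVP in the gas phase wherever nothing else is named, with each barrier counted from the minimum at the reactant end of the path. The step comes with a 19.8 kcal/mol reaction energy in electronic energy between the minima at the two ends of the path at ωB97M-V/def2-TZVP//B3LYP-D3(BJ)/def2-SVP in the gas phase. In the calculation, keeping the structures of the saddle point and of the minima on both sides as B3LYP-D3(BJ)/def2-SVP gave them, the barrier in electronic energy above the minimum at the reactant end of the path in the gas phase is 81.4 kcal/mol at B3LYP-D3(BJ)/def2-SVP, 86.8 kcal/mol at M06-2X/def2-TZVP and 85.4 kcal/mol at ωB97M-V/def2-TZVP. The blind forecast of 78.0 kcal/mol for the barrier in electronic energy above the minimum at the reactant end of the path at ωB97M-V/def2-TZVP//B3LYP-D3(BJ)/def2-SVP in the gas phase came out 7.4 kcal/mol too low.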